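The reactant `C[C:2](C)([NH:8][C:1](N)=[CH2:9])[CH3:6]` carries a tert-butyl group on N8. Its central carbon C2 holds three methyl groups, and one of them is C6 with the hydrogen H6. On the other side N8 is joined to C1, which bears an amino group and the terminal methylene carbon C9. The chain H6, C6, C2, N8, C1, C9 has six members, so moving H6 onto C9 closes a ring of six reacting atoms. In the drawn products the C9-H6 bond forms, the C6-H6 bond breaks and the C2-N8 bond breaks. C2-C6 rises to a double bond in `C=C(C)C`. N8-C1 rises to a double bond, and C1-C9 drops to a single bond, in `[H]/N=C(\C)N`.

From the structures one would expect a cyclic fragmentation that hands a methyl hydrogen to the methylene end. The forecaster reasoned that the tertiary carbon C2 could carry positive character while its bond to nitrogen lengthens. It reasoned that the nitrogen-flanked C1 unit should take up the electrons of the breaking bond, and that C9 should accept the hydrogen readily. The forecaster judged that this polarity should reduce the cost of the step, but it thought that breaking a carbon-nitrogen and a carbon-hydrogen bond in the same step would stay expensive. A path in one stage was expected, with a central transition state. The forecaster pictured C6-H6 loosening before the bond C9-H6 would be established.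

Two conventions are needed to follow the path. For the energies, the level is B3LYP-D3(BJ)/def2-SVP in the gas phase and the energies are given in electronic energy, unless something else is named; a barrier is counted from the minimum at the reactant end of the path. For the bonds, by bond order is meant the Wiberg bond order in the IAO basis.

The thing to look at near the reactant end is where H6 stands between its two carbons and what the link from C2 to nitrogen is like: 2% into the stretch of the path in which the bonds change, the electronic energy at B3LYP-D3(BJ)/def2-SVP in the gas phase stands at 15.7 kcal/mol above the minimum at the reactant end of the path; C9-H6 is 2.08 Å long (bond order 0.03), C6-H6 is 1.09 Å long (0.92), C2-N8 is 1.65 Å long (0.87). Where along this stretch does the top of the profile lie? The calculation answers that the transition state comes at 60% of the stretch of the path in which the bonds change. On the position: the blind forecast that the transition state would be central holds: judged by how far the bond changes have come, the transition state is central.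

The height of that top comes next. The calculation gives a barrier of 45.2 kcal/mol in electronic energy above the minimum at the reactant end of the path at B3LYP-D3(BJ)/def2-SVP in the gas phase. On the same geometries the calculation gives a barrier of 50.8 kcal/mol in electronic energy above the minimum at the reactant end of the path at ωB97M-V/def2-TZVP//B3LYP-D3(BJ)/def2-SVP in the gas phase. On the height: the blind forecast of 40.0 kcal/mol for the barrier in electronic energy above the minimum at the reactant end of the path at B3LYP-D3(BJ)/def2-SVP in the gas phase came out 5.2 kcal/mol too low.

Beyond the top the same three bonds are inspected again, with attention to which carbon now holds H6 and to the distance between the two fragments: 74% into the stretch of the path in which the bonds change, the electronic energy at B3LYP-D3(BJ)/def2-SVP in the gas phase stands at 34.5 kcal/mol above the minimum at the reactant end of the path; C9-H6 is 1.16 Å long (bond order 0.76), C6-H6 is 1.71 Å long (0.15), C2-N8 is 2.24 Å long (0.15).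

Two questions about the course of the path remain. Does it pass through anything between the two ends? On the shape of the path: the blind forecast that the path would run in one stage holds: the path runs in one stage. How are the bond changes placed along the stretch? For the bond from carbon to nitrogen, C2-N8 is half changed at 53% of the stretch of the path in which the bonds change. For the two bonds to the migrating hydrogen, C6-H6 is half changed at 61% of that stretch, and C9-H6 is half changed at 63% of that stretch. On the sequence: the blind forecast that C6-H6 would change before C9-H6 along the path stays open: the calculation does not settle it.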